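Which bonds change in this step, and what does the calculation say about its barrier? Let us start with the groups that the drawing puts on and next to the reacting atoms: `N/N=[C:5](\O)[CH:9](N)[C-:4]=[NH2+:1]>>N/N=[C:5](O)/[C:4]([NH2:1])=[CH:9]\N`.

In this step a carbon-carbon bond forms, a carbon-carbon bond breaks, a carbon-carbon single bond becomes a double bond and a carbon-nitrogen double bond becomes a single bond; the steps of its class, steps that start from one molecule, taken from a public data set and computed anew, all share this pattern of bonds between the same elements. The class takes in which changing bonds share an atom and leaves out all else in a structure; in size the members go up to 9 non-hydrogen atoms.

Take the reactant one atom at a time. C5 carries a hydroxyl group and a double bond to a nitrogen that bears an amino group, and its remaining neighbour is C9. C9 is a saturated carbon with one hydrogen and an amino group, and it links C5 to C4. C4 has two neighbours, C9 and N1, and carries a formal negative charge. N1 is double-bonded to C4, holds two hydrogens and carries a formal positive charge. The two opposite formal charges therefore sit on adjacent atoms of one molecule.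

Now the changes. The new bond C5-C4 forms and C5-C9 breaks. C4-C9 rises to a double bond, and C4-N1 drops to a single bond. The product, `N/[CH:9]=[C:4]([NH2:1])\[C:5](O)=N\N`, has no formal charges: C4 now bears C5 and the amino group of N1, and across the new double bond C9 bears a hydrogen and an amino group. At the saddle point C5, C9 and C4 form a ring of three atoms, and N1 lies outside it.

Both barriers count from the minimum at the reactant end of the path, at B3LYP-D3(BJ)/def2-SVP, with geometries and harmonic frequencies of that level, as an ideal gas at 298.15 K and 1 atm; in this class one molecule passes through the saddle point. To reach a free energy of activation the electronic barrier is corrected for zero-point energy, for thermal enthalpy and, through minus the temperature times its change, for entropy. This step has an electronic barrier of 31.5 kcal/mol; in free energy it stands at 29.9 kcal/mol: a correction of -1.6 kcal/mol. In the 114 steps counted for this class the median correction is -1.3 kcal/mol, four in five from -2.2 kcal/mol to -0.5 kcal/mol; this step's correction lies inside that range. For a further step of the class: its electronic barrier less 1.3 kcal/mol, margin 0.9 kcal/mol: enough in at least four of five counted steps. Here: 30.2 kcal/mol with the median correction, 29.9 kcal/mol by the calculation: 0.3 kcal/mol apart, inside the margin.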